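`CC(C)C[C:6](=[O:3])/[CH:5]=[CH:7]\[O:8][SiH:1](C)C`

One bond has to be made, O3-Si1, and one has to be broken, O8-Si1, in `CC(C)C[C:6](=[O:3])/[CH:5]=[CH:7]\[O:8][SiH:1](C)C>>CC(C)C/[C:6]([O:3][SiH:1](C)C)=[CH:5]/[CH:7]=[O:8]`. The step drawn here, read from left to right, is a 1,5-shift of a silyl group between the two oxygens of a silyl enol ether of a 1,3-dicarbonyl compound. Reactant and product are isomers, and no atom carries a formal charge in either. The reacting atoms of the reactant form an open chain, O3, C6, C5, C7, O8, with Si1 attached at the O8 end. C6 is a ketone carbon: it carries the doubly bonded O3 and an isobutyl group, and a single bond joins it to C5. C5 and C7 each carry one hydrogen and are linked by a double bond, drawn with C6 and O8 on the same side. O8 is the enol ether oxygen, singly bonded to C7 and to Si1. Si1 carries one hydrogen and two methyl groups, and it keeps these three substituents on both sides of the arrow. O3 is the terminal atom of the chain and has no bond to silicon in the reactant. Four bonds of the chain change their order as well. O3-C6 drops to a single bond. C6-C5 rises to a double bond. C5-C7 drops to a single bond. C7-O8 rises to a double bond. New in the product are the silyl ether oxygen O3 on C6, which also still bears the isobutyl group, and the aldehyde group at the other end of the chain, where C7 bears its hydrogen and the doubly bonded O8. The carbon-carbon double bond of the product is drawn with O3 and C7 on the same side. Both barriers count from the reactant at its lowest located minimum, at B3LYP-D3(BJ)/def2-SVP, with geometries and harmonic frequencies of that level, as an ideal gas at 298.15 K and 1 atm; in this class one molecule passes through the saddle point. Added here are the changes in zero-point energy and thermal enthalpy and the entropy term, which is minus the temperature times the change in entropy. The barrier goes from 7.6 kcal/mol in electronic energy to 9.7 kcal/mol in free energy: by +2.1 kcal/mol. One molecule keeps its translation and nearly all its rotation: the entropy term alone comes to +2.7 kcal/mol. 106 reactions counted for the class: a median correction of +1.2 kcal/mol, four in five between +0.4 kcal/mol and +2.2 kcal/mol; here it lies inside that range. A margin of 1.0 kcal/mol around the electronic barrier plus 1.2 kcal/mol took in at least four in five of these reactions: keep it for a further reaction. Here: 7.6 kcal/mol plus 1.2 kcal/mol makes 8.8 kcal/mol, against 9.7 kcal/mol computed: 0.9 kcal/mol apart, inside the margin.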